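Take the six-membered ring of `C[Si](C)(C)C[C:3]1=[C:6](C)[CH2:5][N:1]=[N:4][CH2:2]1` and read what sits on it. C3 carries the trimethylsilylmethyl group, and C6 carries a methyl group. C2 is a methylene bonded to N4, C5 is a methylene bonded to N1, and N1-N4 is drawn double. So each substituted ring carbon has a methylene as its neighbour, and each methylene is attached to nitrogen.

Here is the whole step: `C[Si](C)(C)C[C:3]1=[C:6](C)[CH2:5][N:1]=[N:4][CH2:2]1>>C[Si](C)(C)C[C:3]([C:6](C)=[CH2:5])=[CH2:2].[N:4]#[N:1]`. What changes? Two bonds break, C2-N4 and C5-N1. C2-C3 and C6-C5 each rise to a double bond, C3-C6 drops to a single bond, and N1-N4 rises to a triple bond.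

The step drawn here, read from left to right, is a retro-Diels-Alder loss of dinitrogen from a 3,6-dihydropyridazine to a diene.

You have the saddle point and the minima on both sides optimised at B3LYP-D3(BJ)/def2-SVP, and every other level here is a single-point energy on those structures. What is open? How high is the barrier at the level of the geometry, what do the other two levels give, and how far apart do the numbers lie?

Our convention for this case: energies are given in electronic energy at B3LYP-D3(BJ)/def2-SVP in the gas phase, unless something else is named, and a barrier is counted from the reactant at its lowest located minimum. The step has a barrier in electronic energy above the reactant at its lowest located minimum at B3LYP-D3(BJ)/def2-SVP in the gas phase that comes to 12.5 kcal/mol. The next level keeps the basis set and changes the functional, and there you find a barrier in electronic energy above the reactant at its lowest located minimum at PBE0-D3(BJ)/def2-SVP//B3LYP-D3(BJ)/def2-SVP in the gas phase that comes to 16.8 kcal/mol. The last level has another functional and another basis set, and it gives a barrier in electronic energy above the reactant at its lowest located minimum at ωB97M-V/def2-TZVP//B3LYP-D3(BJ)/def2-SVP in the gas phase that comes to 15.6 kcal/mol.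

Now take the two ends of the step, in the same order of levels. You start from a reaction energy of -27.6 kcal/mol in electronic energy between the separate, relaxed molecules of the two sides at B3LYP-D3(BJ)/def2-SVP in the gas phase. Next comes a reaction energy of -19.4 kcal/mol in electronic energy between the separate, relaxed molecules of the two sides at PBE0-D3(BJ)/def2-SVP//B3LYP-D3(BJ)/def2-SVP in the gas phase. The last entry is a reaction energy of -33.6 kcal/mol in electronic energy between the separate, relaxed molecules of the two sides at ωB97M-V/def2-TZVP//B3LYP-D3(BJ)/def2-SVP in the gas phase.

So how far apart do the barriers lie, measured from the level of the geometry? Going from B3LYP-D3(BJ)/def2-SVP to PBE0-D3(BJ)/def2-SVP//B3LYP-D3(BJ)/def2-SVP, in electronic energy in the gas phase, raises the barrier, counted from the reactant at its lowest located minimum, by 4.4 kcal/mol. Going from B3LYP-D3(BJ)/def2-SVP to ωB97M-V/def2-TZVP//B3LYP-D3(BJ)/def2-SVP, in electronic energy in the gas phase, raises the barrier, counted from the reactant at its lowest located minimum, by 3.1 kcal/mol.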